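`O=C[CH2:1][O:7][CH2:5][CH3:6]`

I begin with the bonds. C6-H1 forms. C6-C5 breaks. C1-H1 breaks. That is the whole list of bonds made and lost as drawn.

Now the molecule. My reactant is `CCOCC=O`, with labels `O=C[CH2:1][O:7][CH2:5][CH3:6]`. C1 is the carbon between the aldehyde group and the ether oxygen O7. It carries H1. On the other side of O7 stands the ethyl group: C5 is its methylene carbon, C6 its methyl carbon.

What leaves? C6 takes H1 with it and becomes methane, `C`. What stays is `[CH2:5]=[O+:7][CH:1]=C[O-]`, drawn with a positive formal charge on O7 and a negative one on the former aldehyde oxygen. In that drawing C5-O7 rises to a double bond, as does the bond from C1 to the former aldehyde carbon, and the aldehyde's carbon-oxygen bond drops to a single bond.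

I count the reacting atoms: C1, H1, C6, C5, O7. At the saddle point they form a ring of five atoms.

I commit to this picture and move to the energies. A convention comes next: unless something else is named, an energy here is an electronic energy at B3LYP-D3(BJ)/def2-SVP in the gas phase, and a barrier is counted from the minimum at the reactant end of the path. The saddle point and the minima on both sides were optimised there; every other level is a single point on those geometries.

How high is the climb from the reactant minimum? The calculation gives a barrier of 84.0 kcal/mol in electronic energy above the minimum at the reactant end of the path at B3LYP-D3(BJ)/def2-SVP in the gas phase. Where does the path end? The calculation gives a reaction energy of 54.2 kcal/mol in electronic energy between the minima at the two ends of the path at B3LYP-D3(BJ)/def2-SVP in the gas phase.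

Next question: what does the same functional give once its dispersion term is left off? For the climb I get a barrier of 84.8 kcal/mol in electronic energy above the minimum at the reactant end of the path at B3LYP/def2-SVP//B3LYP-D3(BJ)/def2-SVP in the gas phase. Against the geometry's own level, going from B3LYP-D3(BJ)/def2-SVP to B3LYP/def2-SVP//B3LYP-D3(BJ)/def2-SVP, in electronic energy in the gas phase, moves the barrier, counted from the minimum at the reactant end of the path, by 0.8 kcal/mol, which counts as about the same. For the two ends of the path the calculation gives a reaction energy of 53.4 kcal/mol in electronic energy between the minima at the two ends of the path at B3LYP/def2-SVP//B3LYP-D3(BJ)/def2-SVP in the gas phase.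

Now the other functional, with the other basis set. How does the number move this time? The calculation gives a barrier of 91.4 kcal/mol in electronic energy above the minimum at the reactant end of the path at ωB97M-V/def2-TZVP//B3LYP-D3(BJ)/def2-SVP in the gas phase. For the two ends it gives a reaction energy of 65.0 kcal/mol in electronic energy between the minima at the two ends of the path at ωB97M-V/def2-TZVP//B3LYP-D3(BJ)/def2-SVP in the gas phase. As for the shift, going from B3LYP-D3(BJ)/def2-SVP to ωB97M-V/def2-TZVP//B3LYP-D3(BJ)/def2-SVP, in electronic energy in the gas phase, raises the barrier, counted from the minimum at the reactant end of the path, by 7.4 kcal/mol.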